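`[H]/[C-:4]=[N+:5](\N)C=C.C#[CH:2]`

The question: what does the transition state look like when C4 takes both H2 and C2 out of the C2-H2 bond of the alkyne, and how high is the barrier? A forecaster answered this from the structures, the bonds that change, the level and the medium, and it saw no number of the calculation. Partner A is `[H]/[C-:4]=[N+:5](\N)C=C`, which bears C4 and N5, and partner B is `C#[CH:2]`, which bears C2 and H2. As drawn, C4 carries a formal negative charge and is doubly bonded to N5, which carries a formal positive charge and bears an amino group and a vinyl group. C2 is an alkyne carbon bearing H2. Two bonds form, C4-H2 and C4-C2, and C2-H2 breaks, while C4-N5 drops to a single bond.

The forecaster judged that C4 would be a strongly nucleophilic, carbene-like centre. It expected C4 to act as a base toward H2, an acidic hydrogen on an acetylenic carbon. The C4-C2 bond should form only as the hydrogen moved across, with C2 then swinging toward C4. At the saddle point C2-H2 should be stretched but unbroken, and the C4-C2 distance should still be long. The forecaster reasoned that the nucleophilic carbon and the acidic hydrogen would ease the barrier, and it expected the separation of charge to keep the barrier from vanishing. The forecaster concluded that the transition state would lie early, with the hydrogen partly across and the carbon-carbon bond barely begun.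

Now the answer, taken from the calculation. The path runs in one stage. The bond that breaks starts from C2-H2 at 1.08 Å at the reactant end of the path and reaches C2-H2 at 1.50 Å at the transition state. The forecast of 1.33 Å for C2-H2 came out 0.17 Å too short. The new carbon-carbon bond comes next, with C4-C2 at 2.40 Å on the way to C4-C2 at 1.47 Å at the product end of the path. The blind forecast of 2.30 Å for C4-C2 at the transition state came out 0.10 Å too short, which counts as a hit. The new bond to the hydrogen shows C4-H2 at 1.22 Å and C4-H2 at 1.10 Å at the product end of the path.

Lengths alone leave open how far each bond has come, so the bond orders are needed as well. By bond order is meant the Wiberg bond order in the IAO basis, by charge the IAO charge, at B3LYP-D3(BJ)/def2-SVP. The saddle point carries a C4-H2 bond order of 0.62 at the transition state, a C2-H2 bond order of 0.31 and a C4-C2 bond order of 0.35. Beside these three stands a C4-N5 bond order of 1.51. C4-H2 stands at 67% of its change in bond order, and C2-H2 stands at 67% of its change in bond order. C4-C2 stands at 33% of its change in bond order. The three forming and breaking bonds have made 56% of their change in bond order on average. As for the place of the saddle point along the path, the blind forecast that the transition state would be early does not hold: the saddle point is central.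

The motion across the saddle point is the next thing to ask about. The optimised structure has a single imaginary frequency of 941i cm-1. C2-H2 makes up 74% of the stretching of the three forming and breaking bonds in the imaginary mode. C4-H2 makes up 25% of the stretching of the three forming and breaking bonds in the imaginary mode, and C4-C2 makes up 1% of the stretching of the three forming and breaking bonds in the imaginary mode. Between the partners, partner A has given up 0.24 e of charge at the transition state, and partner B has taken up 0.24 e of charge at the transition state. For the frontier orbitals, the gap from the HOMO of partner B to the LUMO of partner A at B3LYP-D3(BJ)/def2-SVP, 6.9 eV, is larger than the gap from the HOMO of partner A to the LUMO of partner B at B3LYP-D3(BJ)/def2-SVP, 6.5 eV.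

That leaves the energy of the step. The level is ωB97M-V/def2-TZVP//B3LYP-D3(BJ)/def2-SVP in the gas phase and the energies are given in electronic energy, unless something else is named; a barrier is counted from the complex of the two partners. Next comes the cost of bringing each partner into its geometry at the saddle point. The electronic distortion energy of partner B at B3LYP-D3(BJ)/def2-SVP in the gas phase, 43.0 kcal/mol, is larger than that of partner A, 5.6 kcal/mol. The 5.6 kcal/mol of electronic energy to distort partner A, the 43.0 kcal/mol of electronic energy to distort partner B and the electronic interaction energy of -33.7 kcal/mol between them add up to the barrier of 14.9 kcal/mol in electronic energy above the separated molecules at B3LYP-D3(BJ)/def2-SVP in the gas phase. Over the whole step the calculation arrives at a -57.3 kcal/mol reaction energy in electronic energy between the minima at the two ends of the path at ωB97M-V/def2-TZVP//B3LYP-D3(BJ)/def2-SVP in the gas phase. The height asked for in the question is a barrier in electronic energy above the complex of the two partners at ωB97M-V/def2-TZVP//B3LYP-D3(BJ)/def2-SVP in the gas phase that comes to 24.0 kcal/mol. The blind forecast of 13.0 kcal/mol for the barrier in electronic energy above the complex of the two partners at ωB97M-V/def2-TZVP//B3LYP-D3(BJ)/def2-SVP in the gas phase came out 11.0 kcal/mol too low.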